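`CC(C)(C)[N+:4](=[CH2:3])[O-:6].COC(=O)[CH:8]=[CH2:5]`

Which bonds have to change when these two molecules close into one ring?

The bonds to make are C3-C8 and O6-C5, and the reaction as drawn is `CC(C)(C)[N+:4](=[CH2:3])[O-:6].COC(=O)[CH:8]=[CH2:5]>>COC(=O)[C@@H:8]1[CH2:3][N:4](C(C)(C)C)[O:6][CH2:5]1`. No bond has to break outright, but C3-N4 drops to a single bond and C8-C5 drops to a single bond. On the left, `[CH2:3]=[N+:4]([O-:6])C(C)(C)C` has C3 as a methylene end, double-bonded to N4. N4 carries a formal plus charge, the tert-butyl group and O6, and O6 carries a formal minus charge. The other molecule, `[CH2:5]=[CH:8]C(=O)OC`, has a double bond between C5 and C8: C5 is a methylene end, and C8 carries the ester group.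

Read across the arrow: C3 joins C8, O6 joins C5, and so the chain C3, N4, O6 is tied to both carbons of that double bond. The product, `COC(=O)[C@H:8]1[CH2:5][O:6][N:4](C(C)(C)C)[CH2:3]1`, holds a ring of five atoms, running C8, C3, N4, O6, C5, with the tert-butyl group still on N4 and the ester group still on C8. Each of the new bonds ties one molecule to the other, and both lie in that ring. Its drawing shows no formal charges, and C8 is drawn with a fixed configuration.

As drawn, from left to right, this step is a 1,3-dipolar cycloaddition of a nitrone to an alkene. The path followed here runs through an endo transition state, with the ester carbonyl group s-cis to the reacting double bond beside it. Along the path the bonds change in one stage.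

Now follow the path from the reactant end. The setting, unless another is named: electronic energy, B3LYP-D3(BJ)/def2-SVP, the gas phase, with a barrier measured from the complex of the two partners. By bond order is meant the Wiberg bond order in the IAO basis. The atoms to watch are C3 and C8, and O6 and C5: once 50% of the stretch of the path in which the bonds change lies behind, the electronic energy at B3LYP-D3(BJ)/def2-SVP in the gas phase has come to 10.9 kcal/mol above the complex of the two partners; C3-C8 measures 2.24 Å (bond order 0.32), O6-C5 measures 1.94 Å (0.45).

Where does the transition state lie? The transition state comes at 54% of the stretch of the path in which the bonds change.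

How high is it? In the calculation, that transition state has an 11.1 kcal/mol barrier above the complex of the two partners, in electronic energy at B3LYP-D3(BJ)/def2-SVP in the gas phase. Beside it stands a 13.3 kcal/mol barrier above the complex of the two partners, in electronic energy at ωB97M-V/def2-TZVP//B3LYP-D3(BJ)/def2-SVP in the gas phase.

How far, on average, have the forming bonds come at the transition state? At the transition state the two forming bonds stand, on average, at 44% of their change in bond order; under 40% counts as early and over 60% as late, so it is central; the per cent of the stretch measures something else, the place on the way.

Now look again at C3-C8 and O6-C5: once 100% of the stretch of the path in which the bonds change lies behind, the electronic energy at B3LYP-D3(BJ)/def2-SVP in the gas phase has come to 12.0 kcal/mol below the complex of the two partners; C3-C8 measures 1.64 Å (bond order 0.89), O6-C5 measures 1.47 Å (0.93). At 100% of that stretch the path is not yet at its end: the energy there lies 5.1 kcal/mol above the minimum at the product end of the path. Then comes a -17.1 kcal/mol reaction energy between the minima at the two ends of the path, in electronic energy at B3LYP-D3(BJ)/def2-SVP in the gas phase.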